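`CC(C)[CH:5]=[O+:1][BH-:7](C)C`

Two bonds are at stake on this board: H7-C5 has to form and B7-H7 has to break. Let us write the step out, so that we can go through it from left to right: `CC(C)[CH:5]=[O+:1][BH-:7](C)C>>CC(C)[CH2:5][O:1][B:7](C)C`.

The step drawn here, read from left to right, is a hydride shift from boron to carbon in the Lewis adduct of a borane and a carbonyl compound.

Take the left side atom by atom. C5 carries one hydrogen of its own, a carbon that bears two methyl groups, and a double bond to O1. O1 is bonded to C5 and to B7, and it carries a formal positive charge. B7 carries a formal negative charge, and it has four bonds as drawn: one to O1, two to methyl groups and one to H7.

Now the right side. C5 holds two hydrogens, the former H7 among them, and C5-O1 drops to a single bond. O1 is still bonded to C5 and to B7, and B7 has three bonds as drawn: one to O1 and two to methyl groups. Neither O1 nor B7 carries a formal charge on this side. The methyl groups on B7 and the branched carbon on C5 stand on both sides, and no bond to them changes in the drawing. H7 is the one atom that changes its neighbour: it leaves B7 and ends up on C5.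

What we want from the calculation is a place on the path and a height, and that takes two conventions. By bond order is meant the Wiberg bond order in the IAO basis. What follows is electronic energy at B3LYP-D3(BJ)/def2-SVP in the gas phase wherever nothing else is named, with each barrier counted from the minimum at the reactant end of the path.

We walk the path from its reactant end. Along the path the bonds change in one stage. Where on the way from the left-hand drawing to the right-hand one does the transition state lie? The transition state lies at 19% of the stretch of the path in which the bonds change. Judged by how far the bond changes have come at the transition state, 12% on average (under 40% early, over 60% late), the transition state is early; the per cent of the stretch says where it lies on the way, which is another measure.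

And how high is the transition state? The climb comes out as a barrier of 10.6 kcal/mol in electronic energy above the minimum at the reactant end of the path at B3LYP-D3(BJ)/def2-SVP in the gas phase. Beside it stands a barrier of 10.1 kcal/mol in electronic energy above the minimum at the reactant end of the path at ωB97M-V/def2-TZVP//B3LYP-D3(BJ)/def2-SVP in the gas phase.

We put a finger on H7 and look at its bonds to C5 and to B7. 26% into the stretch of the path in which the bonds change, the electronic energy at B3LYP-D3(BJ)/def2-SVP in the gas phase stands at 10.4 kcal/mol above the minimum at the reactant end of the path; H7-C5 is 1.85 Å long (bond order 0.13), B7-H7 is 1.27 Å long (0.75).

We stay with H7 and look at the same two bonds, H7-C5 and B7-H7, once more. 96% into that stretch the energy stands at -24.6 kcal/mol; H7-C5 is 1.12 Å long (bond order 0.87), B7-H7 is 1.94 Å long (0.05). At 96% of that stretch the path is not yet at its end: the energy there lies 22.1 kcal/mol above the minimum at the product end of the path. The calculation gives a reaction energy of -46.7 kcal/mol in electronic energy between the minima at the two ends of the path at B3LYP-D3(BJ)/def2-SVP in the gas phase.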